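Take the step as drawn: `COc1ccccc1C[CH:8]=[O+:9][BH3-:1]>>COc1ccccc1C[CH2:8][O:9][BH2:1]`. What sits around the reacting atoms? C8 carries one hydrogen of its own and a methylene group, and that methylene joins an aromatic ring with a methoxy group on the neighbouring ring carbon. O9 is double-bonded to C8, bears a formal positive charge and is bound to B1. B1 bears a formal negative charge and three hydrogens, and H1 is one of them. Now read across the arrow. H1-C8 forms, B1-H1 breaks, and C8-O9 drops to a single bond. You will also see that both formal charges are gone on the right.

The step drawn here, read from left to right, is a hydride shift from boron to carbon in the Lewis adduct of a borane and a carbonyl compound.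

How high should the climb be? The forecaster pictured the hydride reaching C8 at an awkward angle. The forecaster reasoned that this would keep the barrier from being negligible. The forecaster also reasoned that the hydride was well positioned and that the cationic oxygen had already polarized C8. The forecaster judged that the methoxy group was too remote to change the picture. And where should the step end? The forecaster argued that a charge-separated adduct would give way to a neutral boron-oxygen bond and a strong carbon-hydrogen bond. The forecaster reasoned that these gains would outweigh the loss of a weaker boron-hydrogen bond and the carbonyl pi bond. You would therefore expect a negative reaction energy.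

Now to the calculation. The level is ωB97M-V/def2-TZVP//B3LYP-D3(BJ)/def2-SVP in the gas phase and the energies are given in electronic energy, unless something else is named; a barrier is counted from the reactant at its lowest located minimum.

What does the saddle point cost? The calculation gives a barrier of 14.4 kcal/mol in electronic energy above the reactant at its lowest located minimum at ωB97M-V/def2-TZVP//B3LYP-D3(BJ)/def2-SVP in the gas phase. The blind forecast of 13.0 kcal/mol for the barrier in electronic energy above the reactant at its lowest located minimum at ωB97M-V/def2-TZVP//B3LYP-D3(BJ)/def2-SVP in the gas phase was 1.4 kcal/mol too low, which counts as a hit.

Now hold the geometries fixed and change only the method: the barrier in electronic energy above the reactant at its lowest located minimum in the gas phase, always with the saddle point and the minima on both sides as optimised at B3LYP-D3(BJ)/def2-SVP, comes to 16.0 kcal/mol at B3LYP-D3(BJ)/def2-SVP, 15.1 kcal/mol at B3LYP-D3(BJ)/def2-TZVP, 15.3 kcal/mol at M06-2X/6-31G(d), 15.7 kcal/mol at ωB97X-D/def2-SVP and 14.4 kcal/mol at ωB97M-V/def2-TZVP. Take the comparisons one at a time. For the first, set against B3LYP-D3(BJ)/def2-SVP, B3LYP-D3(BJ)/def2-TZVP//B3LYP-D3(BJ)/def2-SVP moves the barrier, counted from the reactant at its lowest located minimum, by 0.9 kcal/mol, which counts as about the same, both in electronic energy in the gas phase. For the second, set against B3LYP-D3(BJ)/def2-SVP, M06-2X/6-31G(d)//B3LYP-D3(BJ)/def2-SVP moves the barrier, counted from the reactant at its lowest located minimum, by 0.7 kcal/mol, which counts as about the same, both in electronic energy in the gas phase. For the third, set against B3LYP-D3(BJ)/def2-SVP, ωB97X-D/def2-SVP//B3LYP-D3(BJ)/def2-SVP moves the barrier, counted from the reactant at its lowest located minimum, by 0.3 kcal/mol, which counts as about the same, both in electronic energy in the gas phase.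

What does a continuum around the molecule do to this barrier? Going from the gas phase to a conductor-like polarizable continuum model of toluene at B3LYP-D3(BJ)/def2-SVP, in electronic energy, raises the barrier, counted from the reactant at its lowest located minimum, by 1.6 kcal/mol. With the second model of that solvent, going from the gas phase to the SMD (solvation model based on density) continuum model of toluene at B3LYP-D3(BJ)/def2-SVP, in electronic energy, raises the barrier, counted from the reactant at its lowest located minimum, by 1.4 kcal/mol. Now take a different solvent: going from the gas phase to a conductor-like polarizable continuum model of acetonitrile at B3LYP-D3(BJ)/def2-SVP, in electronic energy, raises the barrier, counted from the reactant at its lowest located minimum, by 2.9 kcal/mol. Its second model completes the set: going from the gas phase to the SMD (solvation model based on density) continuum model of acetonitrile at B3LYP-D3(BJ)/def2-SVP, in electronic energy, raises the barrier, counted from the reactant at its lowest located minimum, by 3.3 kcal/mol.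

Where does the step lead? The path shows a reaction energy of -36.6 kcal/mol in electronic energy between the minima at the two ends of the path at B3LYP-D3(BJ)/def2-SVP in the gas phase. The step has a reaction energy of -36.9 kcal/mol in electronic energy between the minima at the two ends of the path at ωB97M-V/def2-TZVP//B3LYP-D3(BJ)/def2-SVP in the gas phase. The two sides have a reaction energy of -38.7 kcal/mol in electronic energy between the separate, relaxed molecules of the two sides at ωB97M-V/def2-TZVP//B3LYP-D3(BJ)/def2-SVP in the gas phase. The blind forecast of -34.0 kcal/mol for the reaction energy in electronic energy between the separate, relaxed molecules of the two sides at ωB97M-V/def2-TZVP//B3LYP-D3(BJ)/def2-SVP in the gas phase was 4.7 kcal/mol too high.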